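The question is which bonds have to be made and broken in `COC(=O)[C:3](C#N)=[N+:9]=[N-:6].O=[N+]([O-])[CH:4]=[CH2:5]>>COC(=O)[C@:3]1(C#N)[N:9]=[N:6][CH2:5][C@@H:4]1[N+](=O)[O-]`, and how high the barrier of this step is. As drawn, from left to right, this step is a 1,3-dipolar cycloaddition of a diazo compound to an alkene. The bonds to be made are C3-C4 and N6-C5, two new single bonds between the two molecules. C3-N9 drops to a single bond, and C4-C5 drops to a single bond. Between N9 and N6 the drawn link is a double bond on both sides of the arrow.

The diazo compound is `COC(=O)[C:3](C#N)=[N+:9]=[N-:6]`. Its carbon C3 carries a methyl ester group, a cyano group and the diazo unit, and it bears no hydrogen. In that unit N9 is the inner nitrogen, bonded to C3 and carrying a formal positive charge, while N6 is the outer nitrogen and carries a formal negative charge. The alkene is nitroethene, `[CH2:5]=[CH:4][N+](=O)[O-]`. Its carbon C4 bears one hydrogen and the nitro group, and C5 is a methylene end with two hydrogens and no other group. Each end of the diazo unit therefore pairs with one alkene carbon: C3 with C4, and N6 with C5.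

What is new in the product is a ring of five atoms, running C3, N9, N6, C5, C4, with neutral nitrogens. C3 now bears the ester and cyano groups beside its two ring bonds, C4 bears the nitro group and its hydrogen, and C5 is a ring methylene bonded to N6. C3 and C4 are stereocentres, each drawn with a defined configuration.

On geometries from B3LYP-D3(BJ)/def2-SVP throughout: electronic energies in the gas phase, with barriers from the separated molecules. At B3LYP/def2-SVP this step's barrier is 23.8 kcal/mol, at B3LYP-D3(BJ)/def2-SVP 14.6 kcal/mol: a move by -9.2 kcal/mol. Among the 633 steps of its class computed alike the median move is -8.4 kcal/mol; between -10.2 kcal/mol and -6.8 kcal/mol lie eight of ten: this step lies inside that span. For a next step of this class computed alike: add the class's median to the barrier at B3LYP/def2-SVP and allow for 1.8 kcal/mol: so near the sum came to the barrier at B3LYP-D3(BJ)/def2-SVP in eight of ten or more of these steps. On this step itself 23.8 kcal/mol with the median added gives 15.4 kcal/mol, 0.8 kcal/mol from the 14.6 kcal/mol at B3LYP-D3(BJ)/def2-SVP: within that allowance.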